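What has to happen to the bonds in `N[NH:3][C:6](=[O:2])[C:7]1=[CH:5]C1>>N[NH:3][CH:5]1C[C:7]1=[C:6]=[O:2]` to get from the left side of the arrow to the right?

N3-C5 is the bond to be made, and N3-C6 is the bond to be broken. The steps of its class are taken from two public data sets and computed anew: those in which the same pattern of bonds between the same elements forms, breaks and changes in order.

Let us read the left side of the arrow with care. The reactant, `N[NH:3][C:6](=[O:2])[C:7]1=[CH:5]C1`, is the hydrazide of a cyclopropene. Its three-membered ring holds C7, C5 and a methylene carbon, with a double bond between C7 and C5. C5 bears one hydrogen, and C7 bears none. Outside the ring, C7 carries the carbonyl carbon C6, which holds O2 by a double bond and N3 by a single bond. N3 bears one hydrogen and an amino group. In the drawn reactant, the path from N3 to C5 runs through C6 and C7.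

Now take the remaining changes. C7-C5 drops to a single bond, and C6-C7 rises to a double bond. C6-O2 is drawn as a double bond on both sides of the arrow. N3 keeps its hydrogen and its amino group, and C5 keeps its hydrogen. Both sides hold the same atoms, and every hydrogen stays on the atom that bears it, which makes the step an isomerisation.

The product, `N[NH:3][CH:5]1C[C:7]1=[C:6]=[O:2]`, is a cyclopropane that carries a ketene unit. Its three-membered ring now has single bonds throughout, and C5 bears N3. C7 is joined by a new double bond to C6, and C6 now bears just C7 and O2.

Electronic energies in the gas phase, barriers from the minimum at the reactant end of the path; both levels on geometries from B3LYP-D3(BJ)/def2-SVP.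

The barrier of this step: 67.2 kcal/mol at M06-2X/def2-TZVP; 64.8 kcal/mol at ωB97M-V/def2-TZVP; the move, -2.4 kcal/mol.

Over 181 steps of the class, computed alike, that change has a median of -1.5 kcal/mol; its middle eight tenths run from -2.2 kcal/mol to -0.9 kcal/mol: this step lies under the lower end of that span.

A next step of this class computed alike: its barrier at M06-2X/def2-TZVP plus the class's median, give or take 0.7 kcal/mol, is what to expect at ωB97M-V/def2-TZVP: it held in eight of ten or more of these steps.

On this step itself 67.2 kcal/mol with the median added gives 65.7 kcal/mol, 0.9 kcal/mol from the 64.8 kcal/mol at ωB97M-V/def2-TZVP: outside that allowance; without the median added the miss is 2.4 kcal/mol; this step is one of the 181 steps counted.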